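`COC[C@@H:7]1[CH:1]=[CH:8][C:6]1=O`

A methoxymethyl group sits on C7 of `COC[C@@H:7]1[CH:1]=[CH:8][C:6]1=O`, and a hydrogen completes that stereogenic carbon. On one side of C7 stands C6, the carbonyl carbon; on the other stands C1, which bears one hydrogen and is double-bonded to C8. C8 bears one hydrogen as well and is joined to C6. The ring of this ketone holds four carbon atoms. The reaction opens that ring: C6-C7 breaks. C1-C7 rises to a double bond, C8-C1 drops to a single bond, and C6-C8 rises to a double bond. In the product `COC/[CH:7]=[CH:1]/[CH:8]=[C:6]=O`, an open-chain ketene, C6 bears two double bonds, one to its oxygen and one to C8. C7 is a stereocentre no longer: it carries the methoxymethyl group and one hydrogen on a new double bond drawn in the (E) form.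

We have computed 33 reactions of this reaction's class ourselves and counted them into a card (the numbers of one class's reactions, counted together); as drawn, each of them is an electrocyclic ring opening of a cyclobutenone to a vinylketene; all of them start from a cyclobutenone with one group or two groups at position 4 and a substituted alkyl group at position 2, 3 or 4; of each the card counts the path that forms the new stereogenic double bond in the (E) form. All energies here are electronic, at ωB97M-V/def2-TZVP//B3LYP-D3(BJ)/def2-SVP in the gas phase, and a barrier is measured from the minimum at the reactant end of the path. The card's median barrier is 28.2 kcal/mol, and eight of ten of its barriers lie between 26.1 kcal/mol and 30.9 kcal/mol. The card checks itself: one member is left out and estimated by the median of the rest, and so each in turn; the mean miss is 1.8 kcal/mol, and for 67% of the members the estimate comes within two kcal/mol. The other members' median gives this reaction 28.3 kcal/mol. The calculation on this reaction itself puts the barrier at 26.1 kcal/mol. That lies at the lower edge of the span of the card's middle eight tenths, within 0.1 kcal/mol of that end. Estimate and calculation lie 2.2 kcal/mol apart, the estimate too high; on the mean the card errs by 1.8 kcal/mol, so this miss is about as large. At the saddle point, C6-C7 measures 2.08 Å to 2.17 Å in eight of ten of the card's reactions, 2.13 Å by the card's estimate and 2.08 Å in the calculation.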